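`C[C:6]#[N+:9][CH-:1]/[C:8](C)=[C:10](/c1cc(F)cc(F)c1)[CH3:7]`

The reacting atoms of this molecule lie at the two ends of one chain. At one end stands C6, the nitrile carbon, which bears a methyl group and is triply bonded to N9, the atom with the formal positive charge. N9 is joined to C1, a carbon with one hydrogen and the formal negative charge. C1 is bonded to C8, which bears another methyl group and is doubly bonded to C10. C10 carries a phenyl ring with two fluorine atoms and, at the other end of the chain, the methyl carbon C7, which holds the migrating hydrogen H7. From C7 through C10, C8, C1 and N9 to C6, the chain counts six heavy atoms.

The reaction as drawn is `C[C:6]#[N+:9][CH-:1]/[C:8](C)=[C:10](/c1cc(F)cc(F)c1)[CH3:7]>>C/[CH:6]=[N:9]/[CH:1]=[C:8](/C)[C:10](c1cc(F)cc(F)c1)=[CH2:7]`. As drawn, from left to right, this step is a [1,6] shift of hydrogen from a methyl group, cis to the dipole on the far carbon of the vinyl group, to the nitrile carbon of a C-vinyl nitrile ylide, giving a 2-azatriene.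

On the drawn structures, H7-C7 breaks and H7-C6 forms. C7-C10 rises to a double bond, C10-C8 drops to a single bond and C8-C1 rises to a double bond. In the product, C6 bears the former H7, its methyl group and a double bond to N9, C7 is a methylene end, and no formal charges remain.

Following the hydrogen along the path calls for energies and bond orders. What follows is electronic energy at B3LYP-D3(BJ)/def2-SVP in the gas phase, with each barrier counted from the minimum at the reactant end of the path, wherever nothing else is named. Further, by bond order is meant the Wiberg bond order in the IAO basis, by charge the IAO charge. The place to look is H7, with its bonds to C6 and C7: 26% of the way along the stretch of the path in which the bonds change, the electronic energy at B3LYP-D3(BJ)/def2-SVP in the gas phase lies 5.8 kcal/mol above the minimum at the reactant end of the path; H7-C6 measures 1.85 Å (bond order 0.10), H7-C7 measures 1.13 Å (0.84).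

How high is the climb to the transition state? The climb comes out as a barrier of 9.1 kcal/mol in electronic energy above the minimum at the reactant end of the path at B3LYP-D3(BJ)/def2-SVP in the gas phase, beside a barrier of 12.7 kcal/mol in electronic energy above the minimum at the reactant end of the path at ωB97M-V/def2-TZVP//B3LYP-D3(BJ)/def2-SVP in the gas phase.

How far have the bonds to H7 changed at the transition state? At the transition state the two forming and breaking bonds stand, on average, at 40% of their change in bond order; under 40% counts as early and over 60% as late, so it is central; the per cent of the stretch measures something else, the place on the way. Along the path the bonds change in one stage. Back at H7-C6 and H7-C7, the next point on the path shows where the atoms stand: 55% of the way along the stretch of the path in which the bonds change, the electronic energy at B3LYP-D3(BJ)/def2-SVP in the gas phase lies 9.1 kcal/mol above the minimum at the reactant end of the path; H7-C6 measures 1.45 Å (bond order 0.37), H7-C7 measures 1.29 Å (0.56).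

At 55% of that stretch the path is not yet at its end: the energy there lies 29.5 kcal/mol above the minimum at the product end of the path. The calculation gives a reaction energy that comes to -20.4 kcal/mol in electronic energy between the minima at the two ends of the path at B3LYP-D3(BJ)/def2-SVP in the gas phase.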